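What is the barrier of this step, and how much does that number depend on the way it is calculated?

Let us start with the groups drawn at the reacting atoms in `FC(F)(F)c1cccc(C[S:7][O:5][CH2:6][C:4]#[CH:1])c1>>FC(F)(F)c1cccc(C[S@@:7]([CH:1]=[C:4]=[CH2:6])=[O:5])c1`. As drawn, from left to right, this step is a [2,3]-sigmatropic rearrangement of a propargylic sulfenate to an allenyl sulfoxide.

On the left, S7 has two neighbours: O5 and a benzylic methylene group. That methylene group joins an aromatic ring of six carbons, which carries a trifluoromethyl group in the meta position. O5 links S7 to C6, a methylene carbon with two hydrogens. C6 is attached to C4, and C4 is joined by a triple bond to C1, the terminal alkyne carbon, which bears one hydrogen. The chain from sulfur to the end of the alkyne therefore reads S7, O5, C6, C4, C1. The benzylic methylene group stays on S7 throughout, and neither it nor the aromatic ring has a bond that changes.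

Now the changes, read from the drawing. C1-S7 is the new bond, joining the sulfur to the terminal alkyne carbon. C6-O5 breaks. O5-S7 rises to a double bond, C4-C6 rises to a double bond, and C1-C4 drops from a triple to a double bond. At the saddle point, the reacting atoms form a ring of five atoms.

In `[CH2:6]=[C:4]=[CH:1][S@@:7](=[O:5])Cc1cccc(C(F)(F)F)c1`, S7 bears a doubly bonded oxygen, the benzylic methylene group and C1, and it is drawn with a defined configuration. C1, C4 and C6 now form an allene, with C6 as its terminal methylene carbon.

Electronic energies in the gas phase, barriers from the reactant at its lowest located minimum; both levels on geometries from B3LYP-D3(BJ)/def2-SVP. This step's barrier reads 25.9 kcal/mol at M06-2X/def2-TZVP and 24.2 kcal/mol at ωB97M-V/def2-TZVP, a move by -1.7 kcal/mol. The class's own record, 65 steps computed alike: a median move of -1.8 kcal/mol, eight of ten from -2.5 kcal/mol to -1.5 kcal/mol: this step lies inside that span. For a next step of this class computed alike: add the class's median to the barrier at M06-2X/def2-TZVP and allow for 0.7 kcal/mol: in eight of ten or more of these steps the sum lay that near the barrier at ωB97M-V/def2-TZVP. This step's own sum, 24.1 kcal/mol, misses its barrier at ωB97M-V/def2-TZVP by 0.1 kcal/mol: within the allowance; taken as it is, the barrier at M06-2X/def2-TZVP misses that at ωB97M-V/def2-TZVP by 1.7 kcal/mol; this step is itself among the 65 steps counted.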